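`C[C@:5]12[CH:9]=[CH:8][C@H:4]([O:3][C:10]1=O)[CH:11]=[C:6]2CO>>C[c:5]1[cH:9][cH:8][cH:4][cH:11][c:6]1CO.O=[C:10]=[O:3]`

`O=[C:10]1[O:3][C@@H:4]2[CH:8]=[CH:9][C@@:5]1(C(F)(F)F)[C:6](CO)=[CH:11]2>>O=[C:10]=[O:3].OC[c:6]1[c:5](C(F)(F)F)[cH:9][cH:8][cH:4][cH:11]1`

The pair shown is made of two reactions of a single class: from left to right as drawn, a retro-Diels-Alder loss of carbon dioxide from the bicyclic adduct of a 2-pyrone and an alkyne each time.

Both reactions have the same skeleton on the left-hand side: a six-membered carbon ring of C5, C9, C8, C4, C11 and C6, with double bonds C9-C8 and C6-C11, bridged between C4 and C5 by O3 and C10, and with a hydroxymethyl group on C6. C10 also carries a carbonyl oxygen. On the right-hand side of each reaction stand two separate molecules: carbon dioxide, built from C10, O3 and that carbonyl oxygen, and a benzene ring of the six ring carbons, with the hydroxymethyl group on C6. Two bonds break in both members: C5-C10 and C4-O3. No bond appears between atoms that are unbonded on the left-hand side. O3-C10 rises to a double bond. C5-C9, C5-C6, C8-C4 and C4-C11 are drawn single on the left-hand side and gain double-bond character in the benzene ring, in which C9-C8 and C6-C11 stand as ring bonds too. One group is changed: the methyl member has a methyl group on C5, the trifluoromethyl member a trifluoromethyl group on that atom. On the left-hand side this group stands directly on an atom whose bonds change: C5, a bridgehead, an end of C5-C10 and a neighbour of C6. On the right-hand side it stands on C5 as a substituent of the benzene ring, beside the hydroxymethyl group on C6.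

Reactants and products keep their gas-phase structures, and the solvent model is applied to these in a single-point calculation; the reaction energies compared are electronic ones, from the single level B3LYP-D3(BJ)/def2-SVP; both reaction energies are defined alike: the difference between the separate, relaxed molecules of the two sides, with the left-hand side subtracted; reaction energies are ranked with their signs, the more negative being the lower, and not ranked at 1.0 kcal/mol or less apart.

In the gas phase the methyl member shows a reaction energy of -46.6 kcal/mol, the trifluoromethyl member one of -49.0 kcal/mol: a difference of 2.4 kcal/mol, and the trifluoromethyl member lies lower.

The methyl member has a reaction energy of -44.9 kcal/mol in a conductor-like polarizable continuum model of toluene, the trifluoromethyl member one of -47.4 kcal/mol: the trifluoromethyl member is lower in reaction energy by 2.5 kcal/mol.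

Subtracting the methyl member's reaction energy from the trifluoromethyl member's gives the energy of a formal exchange: the trifluoromethyl member's reaction forwards, the methyl member's backwards.

From the gas phase to the conductor-like model of toluene, +1.7 kcal/mol is the shift of the methyl member's reaction energy and +1.6 kcal/mol that of the trifluoromethyl member's; the difference between the two changes by 0.1 kcal/mol, from -2.4 kcal/mol to -2.5 kcal/mol.

From 245 reactions of this class 326 pairs were formed and counted: 0.1 kcal/mol is the median size of a difference's change, 1.6 kcal/mol that of a reaction energy's shift; in eight pairs out of ten the change is 0.3 kcal/mol or less; 247 pairs can be ranked in the gas phase, and in the conductor-like model of toluene the ranking is unchanged in 239, reversed in none and lost, as too close, in 8; this pair was itself counted.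

If the pair is a new one of this class, the difference in the gas phase is kept as the estimate in the conductor-like model of toluene, with 0.3 kcal/mol either way covering eight cases out of ten; the ranking is kept in 239 of 247 ranked pairs; for a single reaction energy the median shift is 1.6 kcal/mol, two times the difference's 0.1 kcal/mol or more; the accuracy of the continuum model is not what these counts test.

This pair: a change of 0.1 kcal/mol in the difference, within the 0.3 kcal/mol that covers eight pairs in ten; the trifluoromethyl member stays the lower member, in the gas phase and in the conductor-like model of toluene.

How often such an estimate holds was counted on some computed cases of the class; for further cases it may hold less often.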